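Study notes, one step, a double hydrogen transfer. The forecaster could see the structures, the bonds that change, the level and the medium; it could see no number of the calculation. Partner A is `[H]/N=N\[CH:7](C)[NH2:1]`, which bears N1, H1, C7 and H7, and partner B is `C[C:9]#[N:2]`, which bears N2 and C9. Reading the drawing: H7 sits on C7, H1 sits on N1, and C7 also carries a methyl group and the nitrogen-nitrogen double bond group. Two bonds form, C9-H7 and N2-H1, and two break, C7-H7 and N1-H1. C7-N1 rises to a double bond, and C9-N2 is a triple bond in partner B and a double bond in the product. At the transition state the reacting atoms form a ring of six atoms.

The forecaster pictured H7 leaving C7 with hydride-like character on its way to C9. It expected H1 to cross from N1 to N2 as something like a proton. The forecaster argued that the conjugation gained along the chain of partner A would be the main driving force. It reasoned that bending the triple bond of partner B would be costly. The forecaster thought that the substituents on C7 would pay back some of that cost, and it set its barrier by weighing the two. For the geometry, it reasoned that the transfer to carbon would be the later part, which would leave C9-H7 still long. The transfer between the nitrogens should be further on, with N1-H1 clearly stretched. The forecaster concluded that the transition state would be central.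

Now the saddle point. The calculation has a single imaginary frequency of 750i cm-1, and the path has a single stage. For H7 the path begins with a C7-H7 distance of 1.12 Å at the reactant end of the path and reaches a C7-H7 distance of 1.57 Å at the transition state. For the new bond on C9, the optimised structures pair a C9-H7 distance of 1.11 Å at the product end of the path with a C9-H7 distance of 1.26 Å at the transition state. The forecast of 1.45 Å for C9-H7 came out 0.19 Å too long. On the nitrogen side, an N1-H1 distance of 1.02 Å at the reactant end of the path gives way to an N1-H1 distance of 1.13 Å at the transition state. The forecast of 1.25 Å for N1-H1 came out 0.12 Å too long. The new bond on N2 is computed with an N2-H1 distance of 1.49 Å, against an N2-H1 distance of 1.03 Å at the product end of the path.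

Next, how far each bond has come. Bond orders are Wiberg bond orders in the IAO basis and charges are IAO charges, at B3LYP-D3(BJ)/def2-SVP. C9-H7 has covered 64% of the way to its product bond order at the transition state, and C7-H7 has covered 68% of the way to its product bond order. N1-H1 has covered 30% of the way to its product bond order, and N2-H1 has covered 29% of the way to its product bond order. The forecast that the transfer between the nitrogens would be further on does not hold: the transfer to carbon is ahead. On average the four forming and breaking bonds stand at 48% of their change in bond order. The heavy-atom bonds stand at a bond order of 1.33 for C7-N1 and a bond order of 2.28 for C9-N2. The step has a synchronicity of 0.75 at the transition state. The blind forecast that the transition state would be central holds: this is a central transition state.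

Charge moves across the ring as well: partner A has given up 0.19 e of charge at the transition state, and partner B has taken up 0.19 e of charge at the transition state.

Then the energies. The level is ωB97M-V/def2-TZVP//B3LYP-D3(BJ)/def2-SVP in the gas phase and the energies are given in electronic energy, unless something else is named; a barrier is counted from the complex of the two partners. Both molecules pay to reach their saddle-point shapes: the electronic distortion energy of partner B at B3LYP-D3(BJ)/def2-SVP in the gas phase, 19.3 kcal/mol, is smaller than that of partner A, 54.1 kcal/mol. Against that cost stands an electronic interaction energy of -37.4 kcal/mol between the two distorted partners at the transition state at B3LYP-D3(BJ)/def2-SVP in the gas phase. Between the two ends of the path the calculation has a 10.7 kcal/mol reaction energy in electronic energy between the minima at the two ends of the path at ωB97M-V/def2-TZVP//B3LYP-D3(BJ)/def2-SVP in the gas phase. Last comes the climb itself. With the saddle point and the minima on both sides kept as optimised at B3LYP-D3(BJ)/def2-SVP, the barrier in electronic energy above the complex of the two partners in the gas phase comes to 34.5 kcal/mol at B3LYP-D3(BJ)/def2-SVP, 48.2 kcal/mol at M06-2X/def2-TZVP and 48.9 kcal/mol at ωB97M-V/def2-TZVP. The blind forecast of 38.0 kcal/mol for the barrier in electronic energy above the complex of the two partners at ωB97M-V/def2-TZVP//B3LYP-D3(BJ)/def2-SVP in the gas phase came out 10.9 kcal/mol too low.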